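What does it cost to close this open-chain cation into a five-membered ring? Start with the step as drawn: `[OH+]=C([CH:6]=[CH2:1])/[C:3](C(F)(F)F)=[CH:5]/F>>OC1=[C:3](C(F)(F)F)[C@@H:5](F)[CH2:1][CH+:6]1`. The step drawn here, read from left to right, is a Nazarov cyclisation.

Read the left side with me. You have a central carbon that carries a protonated oxygen and two arms. One arm is a vinyl group: C6, attached to the central carbon, is double-bonded to the methylene end C1. The other arm begins at C3, which bears a trifluoromethyl group and is double-bonded to C5. And C5? It carries one fluorine and one hydrogen.

Now the right side. Walk around the ring and you meet the central carbon, now bearing a hydroxyl group, then C3, C5, C1 and C6. The central carbon is drawn double-bonded to C3, and the positive charge is drawn on C6. Which bond is new? C1-C5 forms. C1-C6 drops to a single bond, and C3-C5 drops to a single bond as well.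

That leaves you with three questions. What happens to the charge on the two carbons that have to meet? How far has each bond gone at the saddle point? How high is the climb?

Take the terms of the discussion next. By bond order is meant the Wiberg bond order in the IAO basis, by charge the IAO charge, at B3LYP-D3(BJ)/def2-SVP.

Look at the methylene end of the vinyl arm, where the calculation has a charge of -0.15 e on C1 at the reactant end of the path and a charge of -0.21 e on C1 at the transition state. Its partner across the gap has a charge of 0.29 e on C5 at the reactant end of the path and a charge of 0.26 e on C5 at the transition state.

How close are the two carbons at the saddle point? The optimised structure has a C1-C5 distance of 2.01 Å, and the ring cation has a C1-C5 distance of 1.55 Å at the product end of the path. What about the new bond itself? You find a bond order of 0.46 for C1-C5 at the transition state, and C1-C5 has made 48% of its change in bond order. And the bonds drawn double on the left? Here the calculation has a bond order of 1.45 for C1-C6 and a bond order of 1.25 for C3-C5.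

Where does this point lie between the two ends? The saddle point is central. Does the path break into separate stretches? The path has a single stage.

Now you can turn to the energy. Barriers are counted from the minimum at the reactant end of the path; unless something else is named they are given in free energy (low modes after Grimme, 1 atm), in the gas phase, at ωB97X-D/def2-TZVP//B3LYP-D3(BJ)/def2-SVP. So what is the price of ring closure from our opening question? For this step, the calculation gives a 17.4 kcal/mol barrier in free energy (low modes after Grimme, 1 atm) above the minimum at the reactant end of the path at ωB97X-D/def2-TZVP//B3LYP-D3(BJ)/def2-SVP in the gas phase. And where does the step end? You arrive at the ring cation with a reaction energy of 4.4 kcal/mol in free energy (low modes after Grimme, 1 atm) between the minima at the two ends of the path at ωB97X-D/def2-TZVP//B3LYP-D3(BJ)/def2-SVP in the gas phase.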